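The drawn structures come first: `n1cn(c(c1)/[CH:1]=[CH:8]/C(/C=C/c1cncn1C)=O)C.[CH:4]1=[CH:9]C[CH:7]=[CH:2]1>>[C@@H:8]1(C(/C=C/c2n(cnc2)C)=O)[C@@H:7]2C[C@H:9]([C@H:1]1c1cncn1C)[CH:4]=[CH:2]2`

Read left to right, the step is a Diels-Alder reaction.

What can be read off these drawings? On the left stands a ketone whose carbonyl carbon carries two alkene arms, and each arm ends in a methylated ring with two nitrogens. C8 sits next to the carbonyl carbon, and C1 carries one of those rings. The partner is a five-membered ring with one methylene carbon. That carbon joins C9 and C7; C9-C4 and C2-C7 are drawn double, and C4-C2 is drawn single. In the product C1-C9 and C8-C7 are new bonds, C1-C8, C9-C4 and C2-C7 drop to single bonds, and C4-C2 turns into a double bond. The other alkene arm is drawn the same on both sides.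

What has to be known beyond this? How large is the barrier, and how long are the forming bonds at the saddle point? A drawing says neither.

The forecaster was given the structures, the bonds that change, the method and the questions, but no number. The forecaster reasoned that the ketone should polarise the C1-C8 double bond and make C1 the more electrophilic end. It expected C1-C9 to be shorter than C8-C7 in the transition state. The forecaster judged that the electron-rich imidazolyl ring on C1 should weaken the acceptor character of the enone. It also expected that ring to temper the gap between the forming bonds and to raise the barrier above that of a simple vinyl ketone. It reasoned that the second arm should dilute the carbonyl's pull further. Against this, the forecaster reasoned that the large substrate should gain dispersion and electrostatic attraction with the diene in the gas phase. The forecaster concluded with one figure for the barrier and one length for each forming bond.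

Now the height of the climb needs a number.

Both energies and geometries are those of OrbMol v2, a neural network potential. The potential was fitted to ωB97M-V/def2-TZVPD. Geometries and energies both include a correction from a small network taught on related steps at the potential's target DFT level.

Gas-phase electronic energy is meant, counted from the isolated molecules.

How high is it, then? The computation finds a barrier that comes to 12.3 kcal/mol. The blind guess of 14.0 kcal/mol for the barrier came out 1.7 kcal/mol too high. A single initial conformer stands behind the barrier.

And how much energy separates the two sides? The step has an energy change of -26.3 kcal/mol between the separated, relaxed molecules of both sides.

Next comes the saddle point itself, and a sceptic wants to see each changing bond there. Wiberg bond orders and charges were taken from GFN2-xTB. The new bonds show a C1-C9 bond order of 0.33 at the transition state and a C8-C7 bond order of 0.29. The substrate's reacting double bond has a C1-C8 bond order of 1.40. Within the cyclopentadiene ring stand a C9-C4 bond order of 1.44, a C4-C2 bond order of 1.41 and a C2-C7 bond order of 1.47.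

Which molecule holds the charge at that point? The substrate has taken up electron density at the saddle point, and the cyclopentadiene has given up electron density at the saddle point.

That leaves the distances. What is the reference for them? It lies in the product, with C1-C9 measuring 1.57 Å at the path's product end and a C8-C7 distance of 1.57 Å at the product end of the path.

How long are these bonds at the transition state? The optimised structure has C1-C9 of length 2.17 Å at the saddle point. The forecast of 2.11 Å for C1-C9 turned out 0.06 Å too short.

Turning to the partner bond, C8-C7 at the saddle, 2.24 Å, is longer than C1-C9, 2.17 Å. The blind forecast of 2.40 Å for C8-C7 at the saddle came out 0.16 Å too long. The carbonyl group on the alkene lies away from the diene (exo), and the other approach is not told here.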